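`C[Si](C)(C)C[C@@H:7]1[CH2:3][CH:4]=[N:8]1`

What does replacing the (trimethylsilyl)methyl group on C7 by a 4-fluorophenyl group do to the ring opening `C[Si](C)(C)C[C@@H:7]1[CH2:3][CH:4]=[N:8]1>>C[Si](C)(C)C/[CH:7]=[N:8]/[CH:4]=[CH2:3]`, whose partner is `Fc1ccc([C@@H:7]2[CH2:3][CH:4]=[N:8]2)cc1>>Fc1ccc(/[CH:7]=[N:8]/[CH:4]=[CH2:3])cc1`?

Both reactants are drawn with a four-membered ring holding one nitrogen and three carbons. C7 is bonded to C3, N8, one hydrogen and the varied group, while C3 is a methylene and C4 carries one hydrogen. C3-C7 breaks, C3-C4 rises to a double bond, N8-C7 rises to a double bond and C4-N8 drops to a single bond. The change therefore sits directly on an atom of the breaking bond. In one member a methylene stands between C7 and silicon. In the other a ring carbon is attached to C7, and the fluorine sits opposite that carbon on the ring.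

The forecaster reasoned that the 4-fluorophenyl ring would spread the partial double-bond character forming at C7 over the ring. The forecaster thought that the (trimethylsilyl)methyl group could donate to C7 but could not match a conjugating ring. The forecaster concluded that the 4-fluorophenyl member should have the lower barrier and that a clear gap should separate the two.

Barriers are counted from the reactant at its lowest located minimum; unless something else is named they are given in electronic energy, in the gas phase, at ωB97M-V/def2-TZVP//B3LYP-D3(BJ)/def2-SVP. As to the direction, the blind forecast that the 4-fluorophenyl member would have the lower barrier holds: the barrier in electronic energy above the reactant at its lowest located minimum at ωB97M-V/def2-TZVP//B3LYP-D3(BJ)/def2-SVP in the gas phase for the (trimethylsilyl)methyl member, 30.6 kcal/mol, is higher than that for the 4-fluorophenyl member, 29.4 kcal/mol. The blind forecast of 2.5 kcal/mol for the gap by which the 4-fluorophenyl member would lie below the other, both barriers taken in electronic energy above the reactant at its lowest located minimum at ωB97M-V/def2-TZVP//B3LYP-D3(BJ)/def2-SVP in the gas phase, came out 1.3 kcal/mol too large, which counts as a hit. In the calculation, the barrier in electronic energy above the reactant at its lowest located minimum at ωB97M-V/def2-TZVP//B3LYP-D3(BJ)/def2-SVP in the gas phase of the (trimethylsilyl)methyl member lies 1.2 kcal/mol above that of the 4-fluorophenyl member.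

Next come the two transition states. By bond order is meant the Wiberg bond order in the IAO basis, by charge the IAO charge, at B3LYP-D3(BJ)/def2-SVP. The transition state is central in both members. The bond to ask about is C3-C7, which breaks at the atom carrying the group. The two members are about the same in the share of its change in bond order that C3-C7 has made and the charge on C3, all at the transition state. That leaves the atom C7 itself. At this atom, the charge on C7 at the transition state of the (trimethylsilyl)methyl member, 0.06 e, is more positive than that at the transition state of the 4-fluorophenyl member, 0.03 e.

The step ends in the open-chain products `C=C/N=C/C[Si](C)(C)C` and `C=C/N=C/c1ccc(F)cc1`. For these two ends of the path, the reaction energy in electronic energy between the separate, relaxed molecules of the two sides at ωB97M-V/def2-TZVP//B3LYP-D3(BJ)/def2-SVP in the gas phase for the (trimethylsilyl)methyl member, -7.8 kcal/mol, is higher than that for the 4-fluorophenyl member, -9.6 kcal/mol.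

Finally, with the functional and basis set of the geometries, the barrier in electronic energy above the reactant at its lowest located minimum at B3LYP-D3(BJ)/def2-SVP in the gas phase for the 4-fluorophenyl member, 25.5 kcal/mol, is lower than that for the (trimethylsilyl)methyl member, 28.1 kcal/mol.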